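The step under discussion is drawn as `C[C:4](=O)[CH:6]=[C:9]=O.[CH2:5]=[CH2:3]>>C[C:4](=O)[C:9](=O)[CH:6]1[CH2:5][CH2:3]1`. In `C[C:4](=O)[CH:6]=[C:9]=O` the carbon C6 carries one hydrogen and has two carbon neighbours: C4, the carbonyl carbon of an acetyl group, and C9, the central ketene carbon, which bears the ketene oxygen. The partner `[CH2:5]=[CH2:3]` is ethylene, with two methylene ends, C3 and C5, and no substituent on either. In `C[C:4](=O)[C:9](=O)[CH:6]1[CH2:5][CH2:3]1` C6 is a member of a three-membered ring with C3 and C5, and it keeps its bond to C9. C9 is a ketone carbon placed between that ring and C4, so the acetyl group stands on C9 and the two carbonyl groups are neighbours. Three carbon-carbon bonds must form, namely C9-C4, C6-C3 and C6-C5, and one must break, C6-C4. C6-C9 drops to a single bond, and C3-C5 drops to a single bond as well.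

From these structures the forecaster reasoned that ethylene would be too poor a nucleophile to attack C6 of the intact ketene as the opening event. The forecaster expected the costly event to be the shift of the acetyl group from C6 to C9, and it reasoned that this shift would leave C6 carbene-like. Only then should ethylene bond to C6 with little further resistance. The forecaster concluded that C9-C4 would change earlier than C6-C3. It concluded that the saddle point would lie late along the overall coordinate. It expected the path to run in two stages through that one saddle point, with acyl migration first and ring closure second. It reasoned that the barrier would be the price of reaching the carbene-like geometry, with little compensation at the transition state.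

Two conventions apply from here on. Unless something else is named, an energy here is an electronic energy at B3LYP-D3(BJ)/def2-SVP in the gas phase, and a barrier is counted from the complex of the two partners. Likewise, by bond order is meant the Wiberg bond order in the IAO basis.

Four contacts are the ones to watch along the path: the one between C9 and C4, the two that run from C6 to the ethylene carbons, and the one between C6 and C4. In the calculation, at 1% of the stretch of the path in which the bonds change the electronic energy at B3LYP-D3(BJ)/def2-SVP in the gas phase is 23.4 kcal/mol above the complex of the two partners, with C9-C4 at 2.15 Å (bond order 0.07), C6-C3 at 2.94 Å (0.01), C6-C5 at 3.21 Å (0.01), C6-C4 at 1.53 Å (0.90).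

Where does the transition state lie? The transition state comes at 53% of the stretch of the path in which the bonds change. The saddle point carries a 66.3 kcal/mol barrier in electronic energy above the complex of the two partners at B3LYP-D3(BJ)/def2-SVP in the gas phase. Beside it stands a 68.6 kcal/mol barrier in electronic energy above the complex of the two partners at ωB97M-V/def2-TZVP//B3LYP-D3(BJ)/def2-SVP in the gas phase. The blind forecast of 38.0 kcal/mol for the barrier in electronic energy above the complex of the two partners at B3LYP-D3(BJ)/def2-SVP in the gas phase was 28.3 kcal/mol too low. On where the saddle point stands among the bond changes, the blind forecast that the transition state would be late does not hold: judged by how far the bond changes have come, the transition state is central.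

Do the bonds change together or one after the other? As to the sequence, the forecast that C9-C4 would change before C6-C3 along the path holds: along the path C6-C3 lags behind C9-C4. The midpoint of each change can be placed on the stretch. C6-C4 reaches half of its change at 35% of the stretch of the path in which the bonds change, and C9-C4 reaches half of its change at 51% of that stretch. C6-C3 reaches half of its change at 67% of that stretch, and C6-C5 reaches half of its change at 74% of that stretch. The saddle point can be read the same way, bond against bond. At the transition state, C6-C3 is less advanced than C9-C4, and at the transition state, C6-C5 is less advanced than C9-C4. C6-C4 is further along than C6-C3 at the transition state.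

That leaves the shape of the whole path. The blind forecast that the path would run in two stages does not hold: the path has a single stage.

Attention now moves to the other side of the stretch, where the contacts from C6 to the two ethylene carbons are the ones to read. The computed path has this point: at 99% of the stretch of the path in which the bonds change the electronic energy at B3LYP-D3(BJ)/def2-SVP in the gas phase is 17.2 kcal/mol above the complex of the two partners, with C9-C4 at 1.59 Å (bond order 0.86), C6-C3 at 1.57 Å (0.93), C6-C5 at 1.97 Å (0.77), C6-C4 at 2.58 Å (0.01). At 99% of that stretch the path is not yet at its end: the energy there lies 34.3 kcal/mol above the minimum at the product end of the path. The step has a reaction energy of -17.1 kcal/mol in electronic energy between the minima at the two ends of the path at B3LYP-D3(BJ)/def2-SVP in the gas phase.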